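The bonds to make in `C[C:3](c1ccccc1)=[N+:9]=[N-:2].N#C[C:4]#[CH:5]>>C[C@:3]1(c2ccccc2)[N:9]=[N:2][CH:5]=[C:4]1C#N` are C3-C4 and N2-C5, and no bond between two atoms has to come apart completely. As drawn, from left to right, this step is a 1,3-dipolar cycloaddition of a diazo compound to an alkyne.

Take the two molecules in turn. The diazo compound `C[C:3](=[N+:9]=[N-:2])c1ccccc1` has its diazo unit on C3, and that carbon carries two further groups: a methyl group and a phenyl ring. C3 has no hydrogen on it. As drawn, the chain runs from C3 through N9 to N2, with a double bond between each neighbouring pair, a formal plus charge on N9 and a formal minus charge on N2. The alkyne `[CH:5]#[C:4]C#N` has two carbons in its reacting triple bond. C5 is the open end and carries one hydrogen. C4 is the inner carbon and carries a cyano group.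

Now read the product, `C[C@:3]1(c2ccccc2)[N:9]=[N:2][CH:5]=[C:4]1C#N`, against those two. C3 is bonded to C4, the alkyne carbon with the cyano group. N2 is bonded to C5, the alkyne carbon with the hydrogen. The new bond C3-C4 therefore joins the carbon with the methyl group and the phenyl ring to the carbon with the cyano group, and the new bond N2-C5 joins the end nitrogen of the diazo unit to the carbon with the hydrogen. C3-N9 drops to a single bond. C4-C5 drops to a double bond. N9-N2 is drawn as a double bond on both sides of the arrow, and the formal charges on N9 and N2 are gone from the drawn product.

The atoms C3, N9, N2, C5 and C4 make up a ring of five atoms in the product. C3 now has four different neighbours: the methyl group, the phenyl ring, N9 and C4. The product is drawn with one configuration at that carbon. The cyano group stays on C4, which puts it on the ring carbon next to C3, and the hydrogen stays on C5. The phenyl ring and the cyano group are drawn the same on both sides of the arrow, and no hydrogen moves from one atom to another.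

At B3LYP-D3(BJ)/def2-SVP in the gas phase: electronic energies, counted from the complex of the two partners; a bond's progress is the share made of its change in Wiberg bond order between the path's two ends. The step has a barrier of 13.0 kcal/mol and a reaction energy of -42.6 kcal/mol. The saddle point has C3-C4 at 2.36 Å (bond order 0.23) and N2-C5 at 2.12 Å (bond order 0.34). There the two forming bonds have come 27% of their way on the mean; in its class, 233 steps computed alike, the median is 27% and eight of ten lie between 23% and 30%: this step lies inside that span. Cut in two at their median reaction energy, -44.0 kcal/mol, these steps part so: the more downhill half has its saddle points at a median of 25%, the other half at 28%: in this class the bonds have come less far at the saddle points of the more downhill steps; this step is of the less downhill half. Taken class by class, 87 classes computed alike: the classes' saddle points lie at a median of 27% in the third with the most downhill median reaction energies (-107.9 kcal/mol to -31.5 kcal/mol), 39% in the middle third, 51% in the third at the uphill end (-9.5 kcal/mol to +39.7 kcal/mol); this step's class, at -44.0 kcal/mol, belongs to the first third; for related steps textbooks know this direction, the more downhill the earlier the saddle point, as the Hammond postulate. Eight of ten or more of the steps of this step's class keep within 4 points of its median; allow for as much on a next step of the class; less far the more downhill that next step is. B3LYP-D3(BJ)/def2-SVP puts this step's reaction energy too high: on the same geometries ωB97M-V/def2-TZVP gives -50.1 kcal/mol. At ωB97M-V/def2-TZVP the median reaction energy for this step's class would be about -49 kcal/mol in place of -44.0 kcal/mol.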